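Start with what sits on the reacting atoms in the drawing: `C(CC[CH:1]=[CH2:7])C/[CH:2]=[CH:3]/[CH:8]=[CH2:5]>>C1CC[C@@H:1]2[C@H:2](C1)[CH:3]=[CH:8][CH2:5][CH2:7]2`. The step drawn here, read from left to right, is an intramolecular Diels-Alder reaction.

The reactant `[CH2:5]=[CH:8]/[CH:3]=[CH:2]/CCCC[CH:1]=[CH2:7]` is a neutral open-chain hydrocarbon of ten carbons, with no heteroatom anywhere. At one end of the molecule stands the diene, the four carbons C2, C3, C8 and C5 in a row. C5 is a bare methylene end, carrying two hydrogens and no substituent. C8 and C3 carry one hydrogen each. C2 carries one hydrogen and the saturated chain, and the double bond C3-C2 is drawn trans. At the other end stands the alkene C7-C1. C7 is again a bare methylene end, and C1 carries one hydrogen and the same saturated chain. That chain is four methylene groups in a row, running from C2 to C1, and it is the one substituent on any of the six reacting atoms. The diene and the alkene belong to one molecule, so the ring closure starts from a single species.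

Two bonds form. C5-C7 forms between the two methylene ends, and C2-C1 forms between the two carbons that hold the chain. Within the diene, C5-C8 drops to a single bond, C3-C2 drops to a single bond, and C8-C3 rises to a double bond. In the alkene, C7-C1 drops to a single bond. No bond breaks outright, and every hydrogen stays on its carbon.

The product `[CH:8]1=[CH:3][C@H:2]2CCCC[C@H:1]2[CH2:7][CH2:5]1` has two new six-membered rings sharing the C2-C1 bond: one holds the six reacting atoms and a single double bond, the other holds C1, C2 and the four methylene groups of the chain. C1 and C2 each bear one hydrogen and three carbons, with a configuration drawn at each.

In this class one molecule passes through the saddle point; level, geometries and harmonic frequencies: B3LYP-D3(BJ)/def2-SVP; an ideal gas, 298.15 K, 1 atm; barriers count from the reactant at its lowest located minimum. The Gibbs free energy of activation is the electronic barrier plus the changes in zero-point energy and thermal enthalpy, plus the entropy term, which is minus the temperature times the change in entropy. In electronic energy 20.4 kcal/mol, in free energy 25.7 kcal/mol: this reaction's correction comes to +5.3 kcal/mol. By itself the entropy term is +5.6 kcal/mol: on one molecule's way to the saddle point, translation and nearly all rotation stay as they were. 338 reactions counted for the class: a median correction of +4.1 kcal/mol, four in five between +2.8 kcal/mol and +5.1 kcal/mol; here it lies over that range. Among these reactions a correction of +4.1 kcal/mol brought the electronic barrier to the one in free energy, within a margin of 1.3 kcal/mol, in at least four cases in five. 20.4 kcal/mol plus 4.1 kcal/mol makes 24.5 kcal/mol; computed: 25.7 kcal/mol; the gap, 1.2 kcal/mol, lies inside the margin; the margin is the longer of that range's two sides from the median, so a reaction beyond the end nearer the median can still lie inside it.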